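`C=CC[N+:2](=[CH2:9])[O-:7].c1cncc([C:1]#[CH:6])c1`

The nitrone `C=CC[N+:2](=[CH2:9])[O-:7]` carries an allyl group on N2, and the same nitrogen is bonded to the methylene carbon C9 and to the oxygen O7. Its partner is a terminal alkyne in which C6 bears a hydrogen and C1 bears the group that varies. Four partners are compared, `[CH:6]#[C:1]c1cccnc1`, `[CH:6]#[C:1]CC`, `[CH:6]#[C:1]Br` and `[CH:6]#[C:1]C`, with a 3-pyridyl, an ethyl, a bromo and a methyl group on C1. In every member C9-C6 forms and O7-C1 forms, and the reacting atoms N2, C9, C6, C1 and O7 make a ring of five atoms at the transition state. The drawn product, `C=CC[N:2]1[CH2:9][CH:6]=[C:1](c2cccnc2)[O:7]1` for the 3-pyridyl member, keeps the allyl group on N2 and has the varied group on the ring carbon C1, next to O7. The varied group therefore sits directly on a reacting atom, the carbon that receives the oxygen. By the atom attached to C1, the members fall into three sorts: the methyl and ethyl groups attach through a saturated carbon, the 3-pyridyl group through a ring carbon, and the bromo member through the halogen itself.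

The forecaster reasoned that the group on C1 would decide how low the empty orbital of the alkyne lay and how well charge at C1 could be spread. It expected the lowest barrier for the 3-pyridyl member, since a conjugating and electron-poor ring should pull that orbital down and spread the charge. Bromine should come next because its inductive pull would polarise the triple bond toward C1. The forecaster thought that bromine could not conjugate in the same way and that it would trail the ring. The two alkyl groups were expected to act as mild donors and to give the highest barriers because they would raise the orbitals of the alkyne. The forecaster judged that ethyl would be the slightly stronger donor and that methyl would sit just below it.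

Unless something else is named, an energy here is an electronic energy at ωB97M-V/def2-TZVP on geometries from B3LYP-D3(BJ)/def2-SVP in the gas phase, and a barrier is counted from the separated molecules. The blind forecast that the barriers would rise in the order the 3-pyridyl member, the bromo member, the methyl member and the ethyl member stays open: the calculation does not settle it: in rising order of the barrier in electronic energy above the separated molecules at ωB97M-V/def2-TZVP//B3LYP-D3(BJ)/def2-SVP in the gas phase: the bromo member, 11.3 kcal/mol, and the 3-pyridyl member, 11.7 kcal/mol, and the ethyl member, 11.8 kcal/mol, and the methyl member, 12.3 kcal/mol, about the same. The calculation spreads the four members over a range of 1.0 kcal/mol between the lowest and the highest value of the barrier in electronic energy above the separated molecules at ωB97M-V/def2-TZVP//B3LYP-D3(BJ)/def2-SVP in the gas phase in the series.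

Which other quantity changes from member to member along with the barrier? The energy of the whole step is the one to ask about next. For the closed rings, in rising order of the reaction energy in electronic energy between the separate, relaxed molecules of the two sides at ωB97M-V/def2-TZVP//B3LYP-D3(BJ)/def2-SVP in the gas phase: the bromo member, -56.3 kcal/mol; the methyl member, -52.6 kcal/mol, and the 3-pyridyl member, -52.5 kcal/mol, and the ethyl member, -52.4 kcal/mol, about the same.

How far have the two new bonds come at the transition state? By bond order is meant the Wiberg bond order in the IAO basis, by charge the IAO charge, at B3LYP-D3(BJ)/def2-SVP. The transition state is early in all four members. For the carbon-oxygen contact, in rising order of the length of O7-C1 at the transition state: the bromo member, 2.17 Å, and the ethyl member, 2.19 Å, and the methyl member, 2.19 Å, about the same; the 3-pyridyl member, 2.24 Å. Bond orders give a second measure. With bromine on C1, C9-C6 stands at 30% of its change in bond order at the transition state of the bromo member, and O7-C1 stands at 25% of its change in bond order. With the 3-pyridyl group there, C9-C6 stands at 36% of its change in bond order at the transition state of the 3-pyridyl member, and O7-C1 stands at 24% of its change in bond order. For the methyl group, C9-C6 stands at 34% of its change in bond order at the transition state of the methyl member, and O7-C1 stands at 26% of its change in bond order. Where ethyl stands on C1, C9-C6 stands at 34% of its change in bond order at the transition state of the ethyl member, and O7-C1 stands at 26% of its change in bond order.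

The charges can be taken atom by atom around the ring. At C1, in rising order of the charge on C1 at the transition state: the bromo member, -0.13 e; the 3-pyridyl member, 0.02 e, and the ethyl member, 0.03 e, and the methyl member, 0.03 e, about the same. At C6, in rising order of the charge on C6 at the transition state: the ethyl member, -0.29 e, and the methyl member, -0.29 e, and the bromo member, -0.28 e, about the same; the 3-pyridyl member, -0.25 e. On the nitrone side, the calculation places -0.19 e on C9 at the transition state of the bromo member and -0.19 e on C9 at the transition state of the 3-pyridyl member, and the two alkyl partners give -0.19 e on C9 at the transition state of the methyl member and -0.19 e on C9 at the transition state of the ethyl member. The oxygen carries -0.43 e on O7 at the transition state of the bromo member and -0.44 e on O7 at the transition state of the 3-pyridyl member. With the alkyl groups on C1, the optimised structures have -0.46 e on O7 at the transition state of the methyl member and -0.46 e on O7 at the transition state of the ethyl member.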